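Look at the drawing with me: `N[O:1][CH:2]1NO[C:4](=O)[O:8]1>>N[O:1][C:4](=O)ON[CH:2]=[O:8]`. What sits on the reacting atoms? C2 bears one hydrogen, a nitrogen and two oxygens, O1 and O8, while O1 carries an amino group. C4 is a carbonyl carbon, bonded to O8 and to a further oxygen. A carbon-oxygen bond forms, two carbon-oxygen bonds break and a carbon-oxygen single bond becomes a double bond: this step and the other members of its class, steps that start from one molecule, taken from two public data sets and computed anew, share this pattern of bonds. The sorting looks at the changing bonds and at which of them share an atom, at nothing beyond in the molecule; the members hold up to 10 non-hydrogen atoms.

What is the reactant, then? You have a five-membered ring made of C2, the nitrogen with its hydrogen, the oxygen bonded to that nitrogen, C4 and O8. The aminooxy group stands outside this ring, attached to C2. Which bonds change, and between which atoms? C4-O1 forms, and that new bond puts the aminooxy group on the carbonyl carbon. C4-O8 breaks, which opens the ring. C2-O1 breaks as well, and C2-O8 rises to a double bond. Where do these four atoms stand at the saddle point? There O1, C2, O8 and C4 form a ring of four atoms. And what do you have in the product, `N[O:1][C:4](=O)ON[CH:2]=[O:8]`? It is an open chain: C2 is now a formyl carbon on the nitrogen, and C4 bears the aminooxy group, its carbonyl oxygen and the oxygen leading to that nitrogen.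

The two barriers told here count from the minimum at the reactant end of the path; in this class one molecule passes through the saddle point; all at B3LYP-D3(BJ)/def2-SVP in the gas phase, the geometries and harmonic frequencies too. Vibrations keep half a quantum each even at absolute zero: the zero-point energy; its change on the way to the saddle point goes into the barrier. In electronic energy the barrier is 54.8 kcal/mol, with zero-point energy 52.7 kcal/mol: this step's correction comes to -2.1 kcal/mol. 110 steps of the class are counted: their median correction is -2.7 kcal/mol, and four of five run from -3.4 kcal/mol to -1.6 kcal/mol; this step's correction lies inside that range. With only the electronic barrier of a further step in hand: take off 2.7 kcal/mol, keep 1.1 kcal/mol as margin; at least four of five counted steps lay inside. For this step the median correction gives 52.1 kcal/mol, the computed barrier 52.7 kcal/mol: a gap of 0.6 kcal/mol, inside the margin.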